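`C1CCC(/[CH:5]=[CH:2]\[CH2:4][O:3][C:1]#[N:9])C1>>C1CCC([C@@H:5]([N:9]=[C:1]=[O:3])[CH:2]=[CH2:4])C1`

`Clc1ccc(/[CH:5]=[CH:2]\[CH2:4][O:3][C:1]#[N:9])cc1>>Clc1ccc([C@H:5]([N:9]=[C:1]=[O:3])[CH:2]=[CH2:4])cc1`

The pair shown is made of two reactions of a single class: from left to right as drawn, a [3,3]-sigmatropic rearrangement of an allylic cyanate or thiocyanate to an isocyanate or isothiocyanate each time.

The single change between the two structures is the group on C5: a cyclopentyl ring in the cyclopentyl member, a 4-chlorophenyl ring in the 4-chlorophenyl member. On the left-hand side of each reaction stands an allylic cyanate: the cyano carbon C1, bonded to N9, is joined through O3 to the methylene carbon C4, and C4 is joined to C2, the alkene partner of C5. On the right-hand side stands an isocyanate, and C5 is a saturated carbon carrying a hydrogen, N9 and C2.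

In both members the right-hand side has a new bond, N9-C5, and O3-C4 is gone. C2-C5 is double on the left-hand side and single on the right-hand side, and C4-C2 is single on the left-hand side and double on the right-hand side. N9-C1 is triple on the left-hand side and double on the right-hand side, and C1-O3 is single on the left-hand side and double on the right-hand side.

On both sides the changed group stands directly on C5, an atom whose bonds change. In the 4-chlorophenyl member the chlorine stands at the ring position opposite the carbon bonded to C5.

Which member has the lower, that is the more negative, reaction energy is said only for differences above 1.0 kcal/mol; the structures of reactants and products were optimised once, in the gas phase, and both media use them; the four reaction energies are electronic energies, computed at B3LYP-D3(BJ)/def2-SVP; both reaction energies are defined alike: the difference between the reactant and the product, each at its lowest located minimum, with the left-hand side subtracted. The cyclopentyl member's reaction energy in the gas phase amounts to -30.2 kcal/mol, the 4-chlorophenyl member's to -27.6 kcal/mol; the difference comes to 2.6 kcal/mol, and the lower value belongs to the cyclopentyl member. In a conductor-like polarizable continuum model of acetonitrile the reaction energy of the cyclopentyl member is -27.2 kcal/mol and that of the 4-chlorophenyl member -24.7 kcal/mol; the difference comes to 2.5 kcal/mol, and the lower value belongs to the cyclopentyl member. The 4-chlorophenyl member's reaction energy less the cyclopentyl member's equals the energy of an exchange on paper, in which the 4-chlorophenyl member's reaction runs forwards and the cyclopentyl member's backwards. Putting the conductor-like model of acetonitrile in place of the gas phase shifts the cyclopentyl member's reaction energy by +3.0 kcal/mol and the 4-chlorophenyl member's by +2.9 kcal/mol; the difference reads +2.6 kcal/mol in the gas phase and +2.5 kcal/mol in the conductor-like model of acetonitrile and so changes by 0.1 kcal/mol. For 205 pairs from 147 reactions of the class, by size, reaction energies shift by 2.8 kcal/mol in the median and differences change by 0.5 kcal/mol; eight in ten differences change by no more than 1.0 kcal/mol; 151 pairs can be ranked in the gas phase, and in the conductor-like model of acetonitrile the ranking is unchanged in 136, reversed in none and lost, as too close, in 15; this pair was itself counted. Given a further pair from this class, take the difference in the conductor-like model of acetonitrile to be its value in the gas phase: within 1.0 kcal/mol of that value eight times out of ten; the ranking is kept in 136 of 151 ranked pairs; for a single reaction energy the median shift is 2.8 kcal/mol, two times the difference's 0.5 kcal/mol or more; whether the continuum model is right in itself, these counts do not say. Carried over unchanged, this pair's difference would be off by 0.1 kcal/mol, within the 1.0 kcal/mol allowed; and the cyclopentyl member keeps the lower reaction energy from the gas phase to the conductor-like model of acetonitrile.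

How often such an estimate holds was counted on some computed cases of the class; for further cases it may hold less often.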